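Start with me at the reactant end of the path, where every bond is as drawn on the left of this reaction: `c1coc([N+:1]#[C-:7])n1.CS[c:4]1[n:10][n:11][c:2](SC)[n:8][n:6]1>>CS[C@@:4]12[C:7](=[N:1]c3ncco3)[C@@:2](SC)([N:11]=[N:10]1)[N:8]=[N:6]2`.

What do you have in front of you? On the left stand two molecules. One is an isocyanide that carries a five-membered ring of three carbons, one oxygen and one nitrogen. The other is a six-membered ring of four nitrogens and two carbons. In the isocyanide, the terminal carbon C7 is bonded to N1, and N1 is bonded to a carbon of the five-membered ring. In the six-membered ring, C4 and C2 each carry a methylthio group, C4 is bonded to N6 and N10, and C2 is bonded to N8 and N11. Go round the ring either way and you will pass two nitrogens between C4 and C2.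

Now read the right-hand side. What is new there? C7 is bonded to both C4 and C2, so two bonds form: C7-C4 and C7-C2. C7 bridges the two ring carbons, and each of them now carries four single bonds. C7-N1 is a triple bond on the left and a double bond on the right. C4-N6, C4-N10, N8-C2 and C2-N11 are single bonds on the right, and N6-N8 and N11-N10 are double bonds. Notice what the drawing leaves untouched: the five-membered ring and both methylthio groups are the same on each side.

The step drawn here, read from left to right, is a [4+1] cycloaddition of an isocyanide to a 1,2,4,5-tetrazine.

Now the ground rules for the numbers. Here the level is B3LYP-D3(BJ)/def2-SVP in the gas phase, energies are told in electronic energy and a barrier is measured from the complex of the two partners, save where something else is named. Bond orders are Wiberg bond orders in the IAO basis and charges are IAO charges.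

Keep your eye on C7. Where does the transition state lie? 46% of the stretch of the path in which the bonds change lies before the transition state. Look there at C7 and its two ring carbons: 46% into the stretch of the path in which the bonds change, the electronic energy at B3LYP-D3(BJ)/def2-SVP in the gas phase stands at 25.4 kcal/mol above the complex of the two partners; C7-C4 is 1.93 Å long (bond order 0.44), C7-C2 is 2.12 Å long (0.33).

How high is that climb? The climb comes out as a barrier of 25.4 kcal/mol above the complex of the two partners, in electronic energy at B3LYP-D3(BJ)/def2-SVP in the gas phase. Right beside it stands a barrier of 27.0 kcal/mol above the complex of the two partners, in electronic energy at ωB97M-V/def2-TZVP//B3LYP-D3(BJ)/def2-SVP in the gas phase.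

And how far have the two forming bonds come at this saddle point? Early or late is judged here by the bond orders: on average the two forming bonds have come 45% of their way at the transition state (early under 40%, late over 60%), which makes it central; the place on the way, in per cent of the stretch, is a second measure. The path runs in one stage.

Now follow the path onward and return to C7, C4 and C2: 98% into the stretch of the path in which the bonds change, the electronic energy at B3LYP-D3(BJ)/def2-SVP in the gas phase stands at 10.5 kcal/mol above the complex of the two partners; C7-C4 is 1.60 Å long (bond order 0.82), C7-C2 is 1.62 Å long (0.81). From the point at 98% of that stretch the energy has 5.0 kcal/mol yet to fall to the minimum at the product end of the path. The calculation gives a 5.5 kcal/mol reaction energy between the minima at the two ends of the path, in electronic energy at B3LYP-D3(BJ)/def2-SVP in the gas phase.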